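In `C[SiH:6](C)[C@H:3]1[CH:7]=[CH:5][CH:1]=[C:8]1c1ccc(Cl)cc1>>C[SiH:6](C)[C@@H:7]1[CH:3]=[C:8](c2ccc(Cl)cc2)[CH:1]=[CH:5]1`, a dimethylsilyl group sits on C3 and a para-chlorophenyl group sits on C8, the ring carbon bonded to C3. As drawn, from left to right, this step is a [1,5]-sigmatropic shift of a silyl group around a cyclopentadiene ring.

The reactant has a five-membered ring of carbon atoms, with C3, C7, C5, C1 and C8 in that order around it. C3 is the saturated ring carbon: through single bonds it carries Si6, one hydrogen and its two ring neighbours, C7 and C8. The two ring double bonds are C7-C5 and C1-C8. C7, C5 and C1 each carry one hydrogen, and C8 carries the aryl group in place of a hydrogen. Si6 also carries two methyl groups and one hydrogen, and these three bonds stay as drawn. The aryl ring, with its chlorine on the carbon opposite the point of attachment, stays as drawn too.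

The Si6-C3 bond breaks and the Si6-C7 bond forms, which places silicon on C7, the other ring neighbour of C3. In the same step, C7-C5 and C1-C8 each drop to a single bond, and C3-C8 and C5-C1 each rise to a double bond. In the product the five-membered carbon ring is still there, and C7 is now its saturated carbon, bearing silicon and one hydrogen. C3 now bears one hydrogen and a double bond to the aryl-bearing C8.

Barriers from the reactant at its lowest located minimum, in electronic energy, in the gas phase, on geometries optimised at B3LYP-D3(BJ)/def2-SVP. At B3LYP/def2-SVP this step's barrier is 14.2 kcal/mol, at B3LYP-D3(BJ)/def2-SVP 16.0 kcal/mol: a move by +1.8 kcal/mol. Its class, 212 steps computed alike, has a median of -0.4 kcal/mol for that change, with eight of ten from -1.1 kcal/mol to +0.4 kcal/mol: this step lies over the upper end of that span. The class's median move, -0.4 kcal/mol, is small: what counts on a next step of this class computed alike is the allowance: the barrier at B3LYP/def2-SVP with the median added came within 0.8 kcal/mol of the barrier at B3LYP-D3(BJ)/def2-SVP in eight of ten or more of these steps. Held against this step: the sum, 13.8 kcal/mol, lies 2.2 kcal/mol from the barrier at B3LYP-D3(BJ)/def2-SVP, 16.0 kcal/mol: outside the allowance.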